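`C[C:5](C)([O:8][CH3:1])[CH3:4]`

Three bonds carry this step, and each has to be named before anything is asked about energy. C1-H1 breaks, C5-C4 breaks, and C4-H1 forms. The reactant is `C[C:5](C)([O:8][CH3:1])[CH3:4]`, an ether in which O8 links the methyl carbon C1 to the quaternary carbon C5. C5 holds three methyl groups, and C4 is one of them. H1 sits on C1. When H1 passes to C4, that methyl group departs as methane, `[CH4:4]`. What remains is `C[C:5](C)=[O+:8][CH2-:1]`, drawn with a positive formal charge on O8 and a negative one on C1. O8-C5 rises to a double bond in the drawing. The whole change is `C[C:5](C)([O:8][CH3:1])[CH3:4]>>C[C:5](C)=[O+:8][CH2-:1].[CH4:4]`.

So much can be read from the structures. What has to be known next? How high is the saddle point above the ether, and where does the product pair lie? A number answers that only once its terms are fixed, and here they are: barriers are counted from the minimum at the reactant end of the path; unless something else is named they are given in electronic energy, in the gas phase, at B3LYP-D3(BJ)/def2-SVP.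

With the convention settled, the optimised saddle point stands for a barrier of 84.0 kcal/mol in electronic energy above the minimum at the reactant end of the path at B3LYP-D3(BJ)/def2-SVP in the gas phase. Across the step, the calculation finds a 59.3 kcal/mol reaction energy in electronic energy between the minima at the two ends of the path at B3LYP-D3(BJ)/def2-SVP in the gas phase.

A sceptic now asks the real question. How much of that figure belongs to the molecule, and how much to the level at which it was obtained? The saddle point and the minima on both sides were optimised once; every other level is a single point on those structures.

What does the parent level without its added term give? The result is a barrier of 84.2 kcal/mol in electronic energy above the minimum at the reactant end of the path at B3LYP/def2-SVP//B3LYP-D3(BJ)/def2-SVP in the gas phase. Against the starting value, in electronic energy in the gas phase, the change from B3LYP-D3(BJ)/def2-SVP to B3LYP/def2-SVP//B3LYP-D3(BJ)/def2-SVP moves the barrier, counted from the minimum at the reactant end of the path, by 0.2 kcal/mol, which counts as about the same. The two ends of the path are then separated by a 57.8 kcal/mol reaction energy in electronic energy between the minima at the two ends of the path at B3LYP/def2-SVP//B3LYP-D3(BJ)/def2-SVP in the gas phase.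

What of the next level by name? Here the single points yield a barrier of 92.2 kcal/mol in electronic energy above the minimum at the reactant end of the path at M06-2X/def2-TZVP//B3LYP-D3(BJ)/def2-SVP in the gas phase. Set beside the geometry's own level, in electronic energy in the gas phase, the change from B3LYP-D3(BJ)/def2-SVP to M06-2X/def2-TZVP//B3LYP-D3(BJ)/def2-SVP raises the barrier, counted from the minimum at the reactant end of the path, by 8.2 kcal/mol. The companion quantity is a 67.2 kcal/mol reaction energy in electronic energy between the minima at the two ends of the path at M06-2X/def2-TZVP//B3LYP-D3(BJ)/def2-SVP in the gas phase.

One level is left to question. It returns a barrier of 92.3 kcal/mol in electronic energy above the minimum at the reactant end of the path at ωB97M-V/def2-TZVP//B3LYP-D3(BJ)/def2-SVP in the gas phase, and with it comes a 68.7 kcal/mol reaction energy in electronic energy between the minima at the two ends of the path at ωB97M-V/def2-TZVP//B3LYP-D3(BJ)/def2-SVP in the gas phase. As for the distance from the starting value, in electronic energy in the gas phase, the change from B3LYP-D3(BJ)/def2-SVP to ωB97M-V/def2-TZVP//B3LYP-D3(BJ)/def2-SVP raises the barrier, counted from the minimum at the reactant end of the path, by 8.3 kcal/mol.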